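`O=c1o[cH:9][cH:8][cH:7][c:3]1C(F)(F)F.C1CC1[C:2]#[CH:5]>>O=C1O[C@H:9]2[CH:8]=[CH:7][C@:3]1(C(F)(F)F)[CH:5]=[C:2]2C1CC1`

`O=c1o[cH:9][cH:8][cH:7][c:3]1C(F)(F)F.FC(F)(F)[C:2]#[CH:5]>>O=C1O[C@H:9]2[CH:8]=[CH:7][C@:3]1(C(F)(F)F)[CH:5]=[C:2]2C(F)(F)F`

The two reactions shown share their class: either one, taken from left to right as drawn, is a Diels-Alder reaction of a 2-pyrone with an alkyne.

The single change between the two structures is the group on C2: a cyclopropyl group in the cyclopropyl member, a trifluoromethyl group in the trifluoromethyl member. On the left-hand side of each reaction stand two separate molecules. One is the pyrone, a six-membered ring of one oxygen and five carbons, with a carbonyl group beside the ring oxygen; it is the same molecule in both members. Its own trifluoromethyl group stands on C3, next to the carbonyl carbon. The other molecule is a terminal alkyne, with hydrogen on C5 and the changed group on C2. On the right-hand side of each reaction stands one bridged bicyclic molecule. The two molecules of the left-hand side are joined there by two new bonds: C3-C5 forms, and C9-C2 forms. No bond is lost outright: every connection of the left-hand side is still present. Within the former pyrone ring, C3-C7 and C8-C9 each drop to a single bond, and C7-C8 rises to a double bond. C5-C2, a triple bond on the left-hand side, is a double bond on the right-hand side. C3 and C9 are now the bridgehead atoms, linked through C7-C8, through C5-C2, and through the carbonyl carbon and the ring oxygen. On the left-hand side the changed group sits on C2, an atom of the triple bond. On the right-hand side it sits on C2, which is bonded to C9 and doubly bonded to C5.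

Either member's reaction energy is a difference between the separate, relaxed molecules of the two sides: right-hand side less left-hand side; the reaction energies compared are electronic ones, for the gas phase; the structures of reactants and products were optimised once, at B3LYP-D3(BJ)/def2-SVP, and both levels use them; a difference of 1.0 kcal/mol or less is too close to call; above that, the lower reaction energy is the more negative or less positive one. For the reaction energy at B3LYP-D3(BJ)/def2-SVP the calculation returns -37.8 kcal/mol for the cyclopropyl member and -43.9 kcal/mol for the trifluoromethyl member; the difference comes to 6.1 kcal/mol, and the lower value belongs to the trifluoromethyl member. The reaction energies at ωB97M-V/def2-TZVP are -40.3 kcal/mol (the cyclopropyl member) and -45.9 kcal/mol (the trifluoromethyl member); the trifluoromethyl member's reaction energy is the lower of the two, by 5.6 kcal/mol. On paper, the trifluoromethyl member's reaction forwards and the cyclopropyl member's backwards add up to an exchange, whose energy is the trifluoromethyl member's reaction energy less the cyclopropyl member's. Putting ωB97M-V/def2-TZVP in place of B3LYP-D3(BJ)/def2-SVP shifts the cyclopropyl member's reaction energy by -2.5 kcal/mol and the trifluoromethyl member's by -2.0 kcal/mol; the difference between the two changes by 0.5 kcal/mol, from -6.1 kcal/mol to -5.6 kcal/mol. From 320 reactions of this class 550 pairs were formed and counted: a pair's difference changes by a median of 0.4 kcal/mol, against 2.0 kcal/mol for a reaction energy alone, both as sizes; in eight pairs out of ten the change is 0.9 kcal/mol or less; for the 430 pairs that can be ranked at B3LYP-D3(BJ)/def2-SVP, the ranking at ωB97M-V/def2-TZVP is the same in 405, reversed in none and too close to call in 25; this pair was itself counted for the class. Looking ahead to the next pair of this class, the difference at B3LYP-D3(BJ)/def2-SVP is kept as the estimate at ωB97M-V/def2-TZVP, with 0.9 kcal/mol either way covering eight cases out of ten; the lower member stays the lower in 405 of 430 pairs that can be ranked; single reaction energies are shifted at least twice as much, 2.0 kcal/mol against 0.4 kcal/mol in the median; the 0.9 kcal/mol reflects how the differences scatter, not how accurate either level is. This pair's own difference changes by 0.5 kcal/mol between the two settings, within the rule's 0.9 kcal/mol; the ranking is the same both times: the trifluoromethyl member lies lower at B3LYP-D3(BJ)/def2-SVP and at ωB97M-V/def2-TZVP.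

How often such an estimate holds was counted on some computed cases of the class; for further cases it may hold less often.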